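The structure is drawn here: `n1n2c(nc(-c3ccccc3)c2/C=C/[C:2](=[O:1])[N:5]2[C@@H:9]([CH2:7][CH2:6][CH2:8][CH2:3]2)[CH2:4]C)sc1C`. Read from its methyl end, a fused pair of heteroaromatic rings bears a phenyl group and an alkene arm, and that arm runs to the carbonyl carbon C2, which holds O1 and bonds to the ring nitrogen N5. From N5 the saturated ring continues through C3, C8, C6, C7 and C9 and returns to N5, and C9 carries the ethyl group that begins at C4. The atoms in motion are those of this ring, C9-C7-C6-C8-C3-N5. The step is a piperidine ring leaving its chair. In the chair, C4 on C9 is axial. The neural network potential OrbMol v2 provided coordinates and energies. A chair with an axial group need not be the lower of the ring's two chairs.

The forecaster began at N5, an amide nitrogen held almost planar by conjugation with the carbonyl at C2. That corner of the ring was judged flattened and its torsions softer, which suggested that leaving the chair would cost somewhat less than in a saturated carbocycle. The ethyl group on C9 was taken to sit axial to avoid pressing against the acyl group, at the price of contacts between C4 and axial hydrogens on C6 and C3. On leaving the chair the ring was thought to gain torsional strain while those contacts eased, and this relief was expected to offset part of the cost, placing the end above the start by less than in an unsubstituted ring. The barrier was pictured as a half-chair-like arrangement with C7, C6 and C8 forced toward eclipsing and the amide plane intact. The alkene arm and the fused heteroaromatic rings were treated as distant spectators, and on these grounds the forecaster committed to a single figure for the barrier.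

The two minima are a chair and a twist-boat. The total pucker of the ring moves from 0.54 Å through 0.59 Å at the transition state to 0.73 Å. The departure from flat about N5-C2 measures about 5° at the saddle point. The scale is gas-phase electronic energy, from the first minimum. The path crosses a saddle point 7.1 kcal/mol above the start. The barrier comes from one initial conformer. For the barrier the guess stood at 9.5 kcal/mol, 2.4 kcal/mol too high. The step ends 2.4 kcal/mol above its start. The guess of 4.0 kcal/mol for the end minus the start proved 1.6 kcal/mol too high. The potential approximates ωB97M-V/def2-TZVPD. The same saddle point leaves a barrier of 4.7 kcal/mol for the way back. Other ways out of this chair, and the other chair, were not computed.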